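Begin at the reactant end of the path, where no bond has started to change and you have two separate molecules in front of you. One of them is `[N-]=[N+]=Nc1c(F)c(F)c(F)c(F)c1F`: a benzene ring with five fluorine atoms, and on its sixth carbon a chain of three nitrogen atoms. The other is `C1=COCC1`, a five-membered ring with one oxygen atom and one double bond. Now put labels on the reacting atoms and read the step as drawn: `Fc1c(F)c(F)c([N:9]=[N+:6]=[N-:7])c(F)c1F.C1C[CH:1]=[CH:8]O1>>Fc1c(F)c(F)c([N:9]2[N:6]=[N:7][C@@H:8]3OCC[C@H:1]23)c(F)c1F`.

The step drawn here, read from left to right, is a 1,3-dipolar cycloaddition of an azide to an alkene.

Follow the labels with me. N9 is the nitrogen bonded to the fluorinated ring, N6 is the middle nitrogen with the formal plus charge, and N7 is the terminal nitrogen with the formal minus charge. In the other molecule the double bond is C1-C8. C8 is bonded to the ring oxygen, and C1 is bonded to a ring methylene carbon.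

Now read the right-hand side. N9 is bonded to C1 and N7 is bonded to C8, so two bonds form: N9-C1 and N7-C8. A new ring closes through N9, N6, N7, C8 and C1. N9-N6 drops to a single bond, and C1-C8 drops to a single bond. The formal charges on N6 and N7 are gone on this side, and C8 is now bonded to both N7 and the ring oxygen.

Two things stay open for you: the height of the barrier and the place of the transition state on the path. You need two conventions for what comes next. Charges are IAO charges and bond orders are Wiberg bond orders in the IAO basis. Unless the sentence names something else, read every energy as electronic energy at B3LYP-D3(BJ)/def2-SVP in the gas phase and every barrier as measured from the complex of the two partners.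

The pairs of atoms to watch are N9 with C1 and N7 with C8. Where do they stand at the opening of the stretch? At 4% of the stretch of the path in which the bonds change, the electronic energy at B3LYP-D3(BJ)/def2-SVP in the gas phase is 12.3 kcal/mol above the complex of the two partners, with N9-C1 at 2.53 Å (bond order 0.06), N7-C8 at 2.55 Å (0.06).

Now turn to the saddle point. How high is it? The calculation gives a barrier of 19.8 kcal/mol at B3LYP-D3(BJ)/def2-SVP in the gas phase, in electronic energy, above the complex of the two partners. Beside it stands a barrier of 23.8 kcal/mol at ωB97M-V/def2-TZVP//B3LYP-D3(BJ)/def2-SVP in the gas phase, in electronic energy, above the complex of the two partners.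

And where does the transition state lie? The transition state lies at 41% of the stretch of the path in which the bonds change. Is that early or late? Early or late is judged here by the bond orders: on average the two forming bonds have come 33% of their way at the transition state (early under 40%, late over 60%), which makes it early; the place on the way, in per cent of the stretch, is a second measure. The path runs in one stage.

Now return to N9-C1 and N7-C8 near the close of the stretch. What do you find there? At 97% of the stretch of the path in which the bonds change, the electronic energy at B3LYP-D3(BJ)/def2-SVP in the gas phase is 13.5 kcal/mol below the complex of the two partners, with N9-C1 at 1.60 Å (bond order 0.88), N7-C8 at 1.57 Å (0.90). The path goes on beyond the point at 97% of that stretch: the energy there is still 8.4 kcal/mol above the minimum at the product end of the path. The calculation finds a -21.9 kcal/mol reaction energy at B3LYP-D3(BJ)/def2-SVP in the gas phase, in electronic energy, between the minima at the two ends of the path.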